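I start at the reactant end, with every bond as drawn. One partner is `C[CH:6]=O`. C6 is its carbonyl carbon; it carries a methyl group, an oxygen and H6. The other partner is `O=[C:3](O)[NH2:8]`. C3 is its carbonyl carbon; it carries a hydroxyl group and the amino nitrogen N8.

Now the product end. I see `C[C:6](=O)[NH2:8]` and `O=[CH:3]O`. N8 sits on C6 there, and the former H6 sits on C3. The two carbonyl carbons have swapped substituents.

I list the changes. H6-C3 forms. C6-N8 forms. C6-H6 breaks. C3-N8 breaks. That is two bonds made and two bonds broken. The four reacting atoms, C6, H6, C3 and N8, close a ring of four atoms at the transition state.

My questions are these. How high is the climb? Where on the path does the top lie? Does the exchange go through in a single pass, or does it halt on the way? How does each of the four bonds stand at the points I visit?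

I fix my terms and then walk. On bonds, by bond order is meant the Wiberg bond order in the IAO basis. On energies, the level is B3LYP-D3(BJ)/def2-SVP in the gas phase and the energies are given in electronic energy, unless something else is named; a barrier is counted from the complex of the two partners.

I stop on the reactant side of the path. I look at all four edges of the ring, and at the two contacts that are to become bonds. 25% into the stretch of the path in which the bonds change, the electronic energy at B3LYP-D3(BJ)/def2-SVP in the gas phase stands at 44.7 kcal/mol above the complex of the two partners; H6-C3 is 1.89 Å long (bond order 0.05), C6-N8 is 1.85 Å long (0.35), C6-H6 is 1.14 Å long (0.82), C3-N8 is 1.44 Å long (0.97).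

Next I want the top itself. In the calculation, the transition state comes at 46% of the stretch of the path in which the bonds change. Judged by how far the bond changes have come, the transition state is central. I take the four edges of the ring again at that place. 46% into the stretch of the path in which the bonds change, the electronic energy at B3LYP-D3(BJ)/def2-SVP in the gas phase stands at 67.4 kcal/mol above the complex of the two partners; H6-C3 is 1.38 Å long (bond order 0.45), C6-N8 is 1.69 Å long (0.62), C6-H6 is 1.48 Å long (0.36), C3-N8 is 1.53 Å long (0.78).

The question of a halt comes next. For this exchange, the path runs in one stage.

Now I ask where each bond reaches its midpoint. For the two new bonds, H6-C3 is half changed at 46% of the stretch of the path in which the bonds change, and C6-N8 is half changed at 46% of that stretch. For the two old bonds, C6-H6 is half changed at 44% of that stretch, and C3-N8 is half changed at 62% of that stretch.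

I move on to the product side. What is left between C6 and H6 there? What still joins C3 to N8? 75% into the stretch of the path in which the bonds change, the electronic energy at B3LYP-D3(BJ)/def2-SVP in the gas phase stands at 44.8 kcal/mol above the complex of the two partners; H6-C3 is 1.13 Å long (bond order 0.85), C6-N8 is 1.48 Å long (0.93), C6-H6 is 2.02 Å long (0.02), C3-N8 is 1.77 Å long (0.45).

One question remains, the height. The path's own top corresponds to a barrier of 67.4 kcal/mol in electronic energy above the complex of the two partners at B3LYP-D3(BJ)/def2-SVP in the gas phase. On the same geometries, the second treatment returns a barrier of 70.3 kcal/mol in electronic energy above the complex of the two partners at ωB97M-V/def2-TZVP//B3LYP-D3(BJ)/def2-SVP in the gas phase.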